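Read from the drawing, the reaction is `C[C:5](O)=[O:1].N/[CH:7]=[CH:6]\N>>C[C:5]1(O)[O:1][CH:6](N)[CH:7]1N`: on the acid side C5 carries a methyl group and a hydroxyl group beside its double bond to O1, and on the alkene side C6 and C7 each carry an amino group and one hydrogen. In this step a carbon-carbon bond forms, a carbon-oxygen bond forms, a carbon-carbon double bond becomes a single bond and a carbon-oxygen double bond becomes a single bond; the steps of its class, steps that start from two molecules, taken from a public data set and computed anew, all share this pattern of bonds between the same elements. In the steps of one class the same bonds change and the same ones share an atom; the members have at most 10 non-hydrogen atoms. The acid is acetic acid, `C[C:5](=[O:1])O`, and C5 is its carboxyl carbon, the one carbon of the molecule bound to two oxygens. The alkene, `N/[CH:7]=[CH:6]\N`, is an ethene with its two amino groups drawn on the same side of the double bond; its two carbons carry the same groups, and the labels C6 and C7 tell them apart in the step. Two bonds form between the molecules. C5-C7 forms between the carboxyl carbon and one alkene carbon, and O1-C6 forms between the carbonyl oxygen and the other alkene carbon. In the same step C6-C7 drops to a single bond and C5-O1 drops to a single bond. At the saddle point the reacting atoms form a ring of four atoms. The product, `C[C:5]1(O)[O:1][CH:6](N)[CH:7]1N`, is an oxetane, a four-membered ring closed by the two new bonds: O1 now bridges C5 and C6, C5 is a saturated carbon with its methyl and hydroxyl groups, and C6 and C7 are saturated ring carbons with one amino group each. Counted from the separated molecules: electronic energies, gas phase, geometries from B3LYP-D3(BJ)/def2-SVP throughout. At B3LYP/def2-SVP this step's barrier is 43.0 kcal/mol, at B3LYP-D3(BJ)/def2-SVP 36.6 kcal/mol: a move by -6.4 kcal/mol. The class's own record, 193 steps computed alike: a median move of -5.7 kcal/mol, eight of ten from -7.1 kcal/mol to -4.8 kcal/mol: this step lies inside that span. For a next step of this class computed alike, add the class's median to its barrier at B3LYP/def2-SVP and allow 1.4 kcal/mol either way for the barrier at B3LYP-D3(BJ)/def2-SVP: eight of ten or more of the counted steps lay inside. If nothing is added, this step's barrier at B3LYP/def2-SVP is 6.4 kcal/mol off the one at B3LYP-D3(BJ)/def2-SVP; with the median added the sum reads 37.3 kcal/mol and misses by 0.7 kcal/mol: within the allowance. This step is one of the 193 steps counted.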